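`C[C:1](=O)[O:5]/[C:6](C)=[CH:3]\[C:7](c1cccc([N+](=O)[O-])c1)=[O:9]`

Straight off the drawing, an acetyl group sits on O5 and a nitrophenyl ring on C7: `C[C:1](=O)[O:5]/[C:6](C)=[CH:3]\[C:7](c1cccc([N+](=O)[O-])c1)=[O:9]>>C[C:1](=O)[O:9]/[C:7](c1cccc([N+](=O)[O-])c1)=[CH:3]\[C:6](C)=[O:5]`. As drawn, from left to right, this step is a 1,5-shift of an acyl group between the two oxygens of an enol ester of a 1,3-dicarbonyl compound. Take the reactant atom by atom. C1 is the acetyl carbon: it bears a methyl group and a carbonyl oxygen that carries no label, and its third partner is O5. That methyl group and that carbonyl oxygen stay on C1 on both sides of the arrow. O5 links C1 to C6, and C6 bears a methyl group of its own and a double bond to C3. C3 carries one hydrogen, and its other neighbour is C7. C7 bears the nitrophenyl ring and a double bond to O9: an aryl ketone. The nitro group stands meta to C7 on that ring, with a formal plus on nitrogen and a formal minus on one oxygen; the molecule as a whole is neutral. As drawn, O5 and C7 lie on the same side of the double bond between C6 and C3. The two oxygens are joined through the chain O5, C6, C3, C7, O9, five atoms long, with C1 bonded to one end of it. In the step, O9-C1 forms and O5-C1 breaks. C6-O5 rises to a double bond and C7-C3 rises to a double bond; O9-C7 drops to a single bond and C3-C6 drops to a single bond. New in the product are the acetyl group on O9, the double bond from C7 to C3, and a methyl ketone at C6 with O5 as its carbonyl oxygen. Barriers from the reactant at its lowest located minimum, in electronic energy, in the gas phase, on geometries optimised at B3LYP-D3(BJ)/def2-SVP. The barrier of this step: 12.5 kcal/mol at B3LYP/def2-SVP; 12.4 kcal/mol at B3LYP-D3(BJ)/def2-SVP; the move, -0.1 kcal/mol. Its class, 160 steps computed alike, has a median of -0.1 kcal/mol for that change, with eight of ten from -1.7 kcal/mol to +0.3 kcal/mol: this step lies inside that span. Between B3LYP/def2-SVP and B3LYP-D3(BJ)/def2-SVP the class's median move is small, -0.1 kcal/mol: on a next step of this class computed alike it is the allowance that counts: 1.6 kcal/mol around the barrier at B3LYP/def2-SVP with the median added, as in eight of ten or more of these steps. Tried on this step: 12.4 kcal/mol expected, 12.4 kcal/mol found at B3LYP-D3(BJ)/def2-SVP: off by 0.0 kcal/mol, inside the allowance.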